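`CC[CH:5]=[N+:3]=[N-:2].C[C:1]#[C:9]CC#N`

Today, take the ring of five atoms in which the bonds change: C5, N3, N2, C1 and C9. You will find all of them in the reaction as drawn: `CC[CH:5]=[N+:3]=[N-:2].C[C:1]#[C:9]CC#N>>CC[C@H:5]1[N:3]=[N:2][C:1](C)=[C:9]1CC#N`. As drawn, from left to right, this step is a 1,3-dipolar cycloaddition of a diazo compound to an alkyne.

Read the left-hand side atom by atom with me. C5 carries an ethyl group and one hydrogen, and it is joined to N3. N3 carries the formal positive charge and N2, at the terminus, the formal negative one. In the alkyne, C1 carries a methyl group, and C9 carries a methylene that bears the cyano group. What do you see on the right-hand side? C5 is now bonded to C9 and N2 is now bonded to C1, so two bonds form and the five atoms are closed into a ring. C5-N3 drops to a single bond. C9-C1 is drawn triple on the left and double on the right. The ring as drawn holds two double bonds, one between N3 and N2 and one between C1 and C9, and both formal charges are gone. C5 has become a stereocentre, and the ethyl group, the methyl group and the cyano group all stay where they were attached.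

You now need two conventions. Here the level is B3LYP-D3(BJ)/def2-SVP in the gas phase, energies are told in electronic energy and a barrier is measured from the complex of the two partners, save where something else is named. Bond orders are Wiberg bond orders in the IAO basis and charges are IAO charges.

Let us walk the path, and put your finger on the pair C5 and C9 and the pair N2 and C1. 1% of the way along the stretch of the path in which the bonds change, the electronic energy at B3LYP-D3(BJ)/def2-SVP in the gas phase lies 9.2 kcal/mol above the complex of the two partners; C5-C9 measures 2.65 Å (bond order 0.06), N2-C1 measures 2.66 Å (0.05). How high is the climb from the complex? The calculation gives a barrier of 16.6 kcal/mol above the complex of the two partners, in electronic energy at B3LYP-D3(BJ)/def2-SVP in the gas phase. Beside it stands a barrier of 18.4 kcal/mol above the complex of the two partners, in electronic energy at ωB97M-V/def2-TZVP//B3LYP-D3(BJ)/def2-SVP in the gas phase. Where does the transition state lie? 32% of the stretch of the path in which the bonds change lies before the transition state. And how far have the forming bonds come there? The two forming bonds have made 25% of their change in bond order at the transition state, on average: by that measure (under 40% early, over 60% late) it is early; where it lies on the way, in per cent of the stretch, is another measure. The path has a single stage.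

What do C5-C9 and N2-C1 measure once the top is behind you? 97% of the way along the stretch of the path in which the bonds change, the electronic energy at B3LYP-D3(BJ)/def2-SVP in the gas phase lies 38.1 kcal/mol below the complex of the two partners; C5-C9 measures 1.57 Å (bond order 0.97), N2-C1 measures 1.58 Å (0.97). From the point at 97% of that stretch the energy has 12.5 kcal/mol yet to fall to the minimum at the product end of the path. The step as a whole has a reaction energy of -50.6 kcal/mol between the minima at the two ends of the path, in electronic energy at B3LYP-D3(BJ)/def2-SVP in the gas phase.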